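I start with what is drawn. The dipole is `FC(F)(F)[C:5]#[N+:9][O-:1]`: O1, N9 and C5 in a row, and C5 carries the trifluoromethyl group. The partner is `O=C1C=C(Cl)C(=O)[CH:6]=[CH:8]1`, a six-membered ring with two carbonyl groups. C6 and C8 are the two hydrogen-bearing carbons of one double bond, each next to a carbonyl carbon. The chlorine sits on the other double bond. C5-C8 forms and O1-C6 forms, and the reacting atoms make a ring of five at the transition state. The product is `O=C1C=C(Cl)C(=O)[C@H]2ON=C(C(F)(F)F)[C@@H]12`.

How high is the climb? The forecaster reasoned that both partners were electron-poor, so that charge transfer at the transition state would be weaker than in a matched pair. It expected this to push the barrier up somewhat. The forecaster judged the dipole to be intrinsically reactive, with a small distortion cost, and it thought the barrier would therefore stay moderate. For the reaction energy, the forecaster argued that trading two pi bonds for two sigma bonds should release much energy. It expected the lost conjugation with the carbonyl groups to take some of that back.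

I fix my convention now: the level is ωB97M-V/def2-TZVP//B3LYP-D3(BJ)/def2-SVP in the gas phase and the energies are given in electronic energy, unless something else is named; a barrier is counted from the separated molecules. For the saddle point I get a 10.3 kcal/mol barrier in electronic energy above the separated molecules at ωB97M-V/def2-TZVP//B3LYP-D3(BJ)/def2-SVP in the gas phase. The blind forecast of 12.0 kcal/mol for the barrier in electronic energy above the separated molecules at ωB97M-V/def2-TZVP//B3LYP-D3(BJ)/def2-SVP in the gas phase was 1.7 kcal/mol too high, which counts as a hit. On the other side of the hill stands a reaction energy in electronic energy between the separate, relaxed molecules of the two sides at ωB97M-V/def2-TZVP//B3LYP-D3(BJ)/def2-SVP in the gas phase that comes to -45.0 kcal/mol. As for that depth, the blind forecast of -38.0 kcal/mol for the reaction energy in electronic energy between the separate, relaxed molecules of the two sides at ωB97M-V/def2-TZVP//B3LYP-D3(BJ)/def2-SVP in the gas phase was 7.0 kcal/mol too high.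

Now I change the kind of energy, one step at a time. Zero-point energy comes next: going from electronic energy to electronic energy with zero-point energy at B3LYP-D3(BJ)/def2-SVP in the gas phase moves the barrier, counted from the separated molecules, by 0.5 kcal/mol, which counts as about the same. Then heat content: going from electronic energy to enthalpy at B3LYP-D3(BJ)/def2-SVP in the gas phase moves the barrier, counted from the separated molecules, by 0.1 kcal/mol, which counts as about the same. The free energy is a different matter, and going from electronic energy to free energy (harmonic, 1 atm) at B3LYP-D3(BJ)/def2-SVP in the gas phase raises the barrier, counted from the separated molecules, by 14.2 kcal/mol. That leaves a 24.5 kcal/mol barrier in free energy (harmonic, 1 atm) above the separated molecules at ωB97M-V/def2-TZVP//B3LYP-D3(BJ)/def2-SVP in the gas phase.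

Soft vibrations need care. After Grimme, the entropy of each vibration lies between that of a harmonic oscillator and that of a free rotor, closer to the rotor the softer the vibration, while zero-point energy and enthalpy stay harmonic. With this treatment I find a 25.0 kcal/mol barrier in free energy (low modes after Grimme, 1 atm) above the separated molecules at ωB97M-V/def2-TZVP//B3LYP-D3(BJ)/def2-SVP in the gas phase. Changing the standard state as well gives a 23.1 kcal/mol barrier in free energy (low modes after Grimme, 1 M) above the separated molecules at ωB97M-V/def2-TZVP//B3LYP-D3(BJ)/def2-SVP in the gas phase.

Finally I keep the geometries and change the level: with the saddle point and the minima on both sides kept as optimised at B3LYP-D3(BJ)/def2-SVP, the barrier in electronic energy above the separated molecules in the gas phase comes to 5.3 kcal/mol at B3LYP-D3(BJ)/def2-SVP, 8.8 kcal/mol at M06-2X/6-31G(d), 5.4 kcal/mol at PBE0-D3(BJ)/def2-SVP, 9.1 kcal/mol at ωB97X-D/def2-SVP and 10.3 kcal/mol at ωB97M-V/def2-TZVP.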